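I start from the structures alone: `COC(OC)[C:5](=[O:4])[C:9](C)(C)[C:3](=[O:2])[O-:8]>>COC(OC)[C:5]([O-:4])=[C:9](C)C.[C:3](=[O:2])=[O:8]`. As drawn, from left to right, this step is a loss of carbon dioxide from a beta-keto carboxylate. The forecaster reasoned that the electron pair left on C9 would flow into the neighbouring carbonyl.

Let me read the drawing. C3 stands on C9 as the carboxylate carbon. The reactant holds its negative charge on O8 as drawn. C3-C9 breaks. C3 leaves with O2 and O8 as carbon dioxide, and C3-O8 rises to a double bond. C9-C5 rises to a double bond. C5-O4 drops to a single bond, and O4 carries the negative charge on the product side. C9 bears two methyl groups. C5 bears the carbon with the two methoxy groups.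

Now the height of the climb. It reasoned that the new alkene would be tetrasubstituted and well stabilised. The forecaster thought the two methoxy groups would pull electron density and ease the charge on O4. The forecaster assumed the continuum would stabilise the carboxylate and the enolate alike. It argued that solvation should penalise the dispersal of charge at the transition state somewhat. Out of these the forecaster inferred one figure for the barrier.

Then the geometry. The forecaster pictured C3-C9 stretched but unbroken at the saddle point. The forecaster expected the enolate character to be appreciable there. It inferred that the charge would have largely passed to O4. It concluded that the transition state would be central.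

Now I turn to the calculation. What kind of path is it? The path runs in two stages through a single transition state, with no minimum between them. The saddle point has a single imaginary frequency of 123i cm-1.

Next, the energies. Here the level is ωB97M-V/def2-TZVP//B3LYP-D3(BJ)/ma-def2-SVP (with p functions on hydrogen) in a conductor-like polarizable continuum model of water, energies are told in free energy (harmonic, 1 M) and a barrier is measured from the minimum at the reactant end of the path, save where something else is named; the geometries were optimised in that medium too. Does the medium touch the barrier? Going from the gas phase to a conductor-like polarizable continuum model of water at B3LYP-D3(BJ)/ma-def2-SVP (with p functions on hydrogen), both on the geometries optimised in a conductor-like polarizable continuum model of water, in electronic energy, raises the barrier, counted from the reactant at its lowest located minimum, by 6.9 kcal/mol. A second medium comes next: going from the gas phase to a conductor-like polarizable continuum model of dichloromethane at B3LYP-D3(BJ)/ma-def2-SVP (with p functions on hydrogen), both on the geometries optimised in a conductor-like polarizable continuum model of water, in electronic energy, raises the barrier, counted from the reactant at its lowest located minimum, by 6.2 kcal/mol. And a third: going from the gas phase to a conductor-like polarizable continuum model of acetonitrile at B3LYP-D3(BJ)/ma-def2-SVP (with p functions on hydrogen), both on the geometries optimised in a conductor-like polarizable continuum model of water, in electronic energy, raises the barrier, counted from the reactant at its lowest located minimum, by 6.8 kcal/mol.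

Now the height itself. The barrier in free energy (harmonic, 1 M) above the minimum at the reactant end of the path in a conductor-like polarizable continuum model of water, always with the saddle point and the minima on both sides as optimised at B3LYP-D3(BJ)/ma-def2-SVP (with p functions on hydrogen), comes to 19.8 kcal/mol at B3LYP-D3(BJ)/ma-def2-SVP (with p functions on hydrogen), 16.2 kcal/mol at B3LYP-D3(BJ)/def2-TZVP, 19.6 kcal/mol at M06-2X/def2-TZVP, 19.0 kcal/mol at PBE0-D3(BJ)/def2-TZVP and 20.9 kcal/mol at ωB97M-V/def2-TZVP. The blind forecast of 23.0 kcal/mol for the barrier in free energy (harmonic, 1 M) above the minimum at the reactant end of the path at ωB97M-V/def2-TZVP//B3LYP-D3(BJ)/ma-def2-SVP (with p functions on hydrogen) in a conductor-like polarizable continuum model of water was 2.1 kcal/mol too high.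

I move to the far end of the path. The step comes with a 19.2 kcal/mol reaction energy between the minima at the two ends of the path, in free energy (harmonic, 1 M) at ωB97M-V/def2-TZVP//B3LYP-D3(BJ)/ma-def2-SVP (with p functions on hydrogen) in a conductor-like polarizable continuum model of water.

Back to the structure. The bond that breaks is where I look next. I start from C3-C9 measuring 1.57 Å at the reactant end of the path. Next I take C3-C9 measuring 2.73 Å at the transition state. The forecast of 2.12 Å for C3-C9 was 0.61 Å too short.

I still need a scale for charge and bond order. The charges are IAO charges and the bond orders are of Wiberg's kind, in the IAO basis, at B3LYP-D3(BJ)/ma-def2-SVP (with p functions on hydrogen). On the charges, I note a charge of 0.51 e on C3 at the reactant end of the path and then a charge of 0.68 e on C3 at the transition state. For the other end of the breaking bond I note a charge of -0.07 e on C9 at the reactant end of the path and then a charge of -0.17 e on C9 at the transition state.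

Now the bonds at the saddle point. The breaking bond shows a C3-C9 bond order of 0.08. C3-C9 stands at 95% of its change in bond order. The bonds at C5 show a C9-C5 bond order of 1.51 and a C5-O4 bond order of 1.34. The two carbon-oxygen bonds at C3 show an O8-C3 bond order of 1.88 and a C3-O2 bond order of 1.87. On the place of the saddle point along the path, the blind forecast that the transition state would be central does not hold: the saddle point is late.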